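The nitrile oxide `Fc1cccc([C:4]#[N+:1][O-:2])c1` ends in two atoms that can take a new bond: C4, which carries an aryl ring with a fluorine in the meta position, and O2, which bears the formal negative charge. Between them stands N1 with the formal positive charge, joined to C4 by a triple bond and to O2 by a single bond. The alkyne `CO[C:6]#[C:3]C` offers the two carbons of its triple bond, C3 and C6. C6 carries the methoxy group through its oxygen, and C3 carries a methyl group. The two ends of the alkyne are unlike, and the two ends of the nitrile oxide are unlike, so two ways of joining exist.

One way is drawn as `Fc1cccc([C:4]#[N+:1][O-:2])c1.CO[C:6]#[C:3]C>>CO[c:6]1[o:2][n:1][c:4](-c2cccc(F)c2)[c:3]1C`. There C4-C3 forms and O2-C6 forms, and the methoxy-bearing carbon ends up bonded to the ring oxygen in the product `COc1onc(-c2cccc(F)c2)c1C`, with the methyl-bearing carbon next to the aryl-bearing carbon. This is the methoxy-bearing carbon at oxygen path. The other way is drawn as `Fc1cccc([C:4]#[N+:1][O-:2])c1.CO[C:6]#[C:3]C>>CO[c:6]1[c:4](-c2cccc(F)c2)[n:1][o:2][c:3]1C`. There C4-C6 forms and O2-C3 forms, and the methoxy-bearing carbon ends up bonded to the aryl-bearing carbon in the product `CO[c:6]1[c:4](-c2cccc(F)c2)[n:1][o:2][c:3]1C`, with the methyl-bearing carbon next to the ring oxygen. This is the methoxy-bearing carbon at carbon path. In either product the atoms O2, N1, C4, C3 and C6 make up an isoxazole ring, and the two products differ in which alkyne carbon stands beside O2.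

The forecaster judged that C4 would be the electrophilic end of the dipole and O2 its nucleophilic end. The forecaster reasoned that the methoxy group would donate into the triple bond and make C3 the nucleophilic end of the alkyne, leaving C6 partly positive. The forecaster argued that C3 should therefore pair with C4 and C6 with O2. The forecaster thought that the methoxy oxygen would also stabilise the positive character developing at C6 on that path. The rival pairing would set C6 against C4, two electron-poor ends, and that mismatch should cost energy. The forecaster expected that the methoxy-bearing carbon at oxygen path would have the lower barrier.

For the energies, here the level is ωB97M-V/def2-TZVP//B3LYP-D3(BJ)/def2-SVP in the gas phase, energies are told in electronic energy and a barrier is measured from the separated molecules, save where something else is named. The blind forecast that the methoxy-bearing carbon at oxygen path would have the lower barrier does not hold: the barrier in electronic energy above the separated molecules at ωB97M-V/def2-TZVP//B3LYP-D3(BJ)/def2-SVP in the gas phase on the methoxy-bearing carbon at oxygen path, 15.3 kcal/mol, and that on the methoxy-bearing carbon at carbon path, 15.9 kcal/mol, are about the same. Put as a gap, the barrier in electronic energy above the separated molecules at ωB97M-V/def2-TZVP//B3LYP-D3(BJ)/def2-SVP in the gas phase of the methoxy-bearing carbon at carbon path and that of the methoxy-bearing carbon at oxygen path lie 0.6 kcal/mol apart, which counts as about the same. The methoxy-bearing carbon at oxygen path and the methoxy-bearing carbon at carbon path lie too close to name a winner.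

In each path the reacting atoms form a ring of five atoms at the transition state. What can be asked of these two structures is how far the new bonds have come. The bond orders are of Wiberg's kind, in the IAO basis, at B3LYP-D3(BJ)/def2-SVP. C4-C3 stands at 21% of its change in bond order at the transition state of the methoxy-bearing carbon at oxygen path, and O2-C6 stands at 13% of its change in bond order. C4-C6 stands at 21% of its change in bond order at the transition state of the methoxy-bearing carbon at carbon path, and O2-C3 stands at 16% of its change in bond order. Setting the two averages beside each other, the mean share of their change in bond order that the two forming bonds have made at the transition state of the methoxy-bearing carbon at oxygen path, 17%, and that at the transition state of the methoxy-bearing carbon at carbon path, 19%, are about the same. The transition state is early in both paths. Turning to synchronicity, the synchronicity at the transition state of the methoxy-bearing carbon at carbon path, 0.87, is larger than that at the transition state of the methoxy-bearing carbon at oxygen path, 0.77.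

At the end of each path stands its isoxazole. The reaction energy in electronic energy between the separate, relaxed molecules of the two sides at ωB97M-V/def2-TZVP//B3LYP-D3(BJ)/def2-SVP in the gas phase on the methoxy-bearing carbon at oxygen path, -93.5 kcal/mol, is lower than that on the methoxy-bearing carbon at carbon path, -89.6 kcal/mol. A second pair of barriers is at hand for comparison: the barrier in electronic energy above the separated molecules at B3LYP-D3(BJ)/def2-SVP in the gas phase on the methoxy-bearing carbon at oxygen path, 10.9 kcal/mol, and that on the methoxy-bearing carbon at carbon path, 11.3 kcal/mol, are about the same.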